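In `C[C@H]1O[C@@H:7](C)[CH2:3][O:6]1>>C[C@@H](O[CH2:7]C)[O+:6]=[CH-:3]`, C7-H3 has to be made, and C3-H3 and C7-C3 have to be broken. A class means here the same pattern of bonds that form, break or change their order, between the same elements; its members are steps of two public data sets, computed anew. The reactant is a dioxolane, a saturated five-membered ring of three carbons and two oxygens in which both oxygens are joined to one carbon, the acetal carbon. The acetal carbon carries a methyl group and a hydrogen, and it is bonded to O6 and to the second ring oxygen, which has no label. From that oxygen the ring runs on to C7, from C7 to C3, and from C3 back to O6. C7 carries a methyl group and one hydrogen, and it is a stereocentre as drawn, as is the acetal carbon. C3 is a methylene carbon: its two hydrogens are H3 and one unnamed hydrogen, and its two other bonds go to C7 and O6. Every atom of the reactant is neutral as drawn. The step opens the ring at C7-C3, and C3-H3 breaks while C7-H3 forms in the same step. C3-O6, a single bond in the reactant, rises to a double bond. The product is an open chain. C7 now bears two hydrogens, the former H3 among them, and its methyl group, and it belongs to an ethoxy group on the acetal carbon. C3 bears one hydrogen and a formal negative charge, and O6 bears a formal positive charge. Three of the four named atoms, C7, C3 and H3, form a ring at the saddle point, and C3-O6 lies outside that ring. Electronic energies in the gas phase, barriers from the minimum at the reactant end of the path; both levels on geometries from B3LYP-D3(BJ)/def2-SVP. At M06-2X/def2-TZVP this step's barrier is 84.0 kcal/mol, at ωB97M-V/def2-TZVP 83.9 kcal/mol: a move by -0.1 kcal/mol. Eight of ten of the 223 steps of its class computed alike show a move between -2.2 kcal/mol and -0.2 kcal/mol, with a median of -0.8 kcal/mol: this step lies over the upper end of that span. What to allow for on a next step of this class computed alike: 1.4 kcal/mol around the barrier at M06-2X/def2-TZVP with the class's median added, as in eight of ten or more of these steps. This step's own sum, 83.2 kcal/mol, misses its barrier at ωB97M-V/def2-TZVP by 0.7 kcal/mol: within the allowance; the allowance is the longer of the span's two sides, so a step beyond the span's nearer end can still lie within the allowance; without the median added the miss is 0.1 kcal/mol; this step is itself among the 223 steps counted.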